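In `C[C:4]1=[CH:6][CH:8]=[CH:2]C1.N#C[C:3]#[CH:1]>>C[C@:4]12C[C@H:2]([CH:8]=[CH:6]1)[CH:1]=[C:3]2C#N`, a methyl group sits on the reacting atom C4 of the diene and a cyano group on the reacting atom C3 of the alkyne, while C6, C8, C2 and C1 each carry one hydrogen. As drawn, from left to right, this step is a Diels-Alder reaction with an alkyne as the dienophile. The diene, `C[C:4]1=[CH:6][CH:8]=[CH:2]C1`, is a five-membered carbon ring: C4, C6, C8 and C2 make up its diene chain, with double bonds between C4 and C6 and between C8 and C2 and a single bond between C6 and C8, and an unlabelled methylene group closes the ring between C2 and C4. The alkyne, `[CH:1]#[C:3]C#N`, has its triple bond between C3 and C1; C3 bears the cyano group, and C1 is a terminal carbon. The methyl group, the cyano group and the methylene group each keep their bonds through the step. The ends of the diene chain meet the ends of the triple bond, C4 with C3 and C2 with C1. Two bonds form, C4-C3 and C2-C1. At the saddle point the reacting atoms form a ring of six atoms. Within the diene chain, C4-C6 drops to a single bond, C8-C2 drops to a single bond, and C6-C8 rises to a double bond. The triple bond C3-C1 becomes a double bond. The product, `C[C@:4]12[CH:6]=[CH:8][C@H:2]([CH:1]=[C:3]1C#N)C2`, is a bicyclic skeleton: a new six-membered ring of C4, C3, C1, C2, C8 and C6, bridged between C2 and C4 by the methylene group. C4 is now a quaternary carbon bearing the methyl group, C2 a ring-junction carbon with its hydrogen, and C3 a doubly bonded carbon bearing the cyano group. Gas phase, electronic energies, barriers from the separated molecules; the geometries come from B3LYP-D3(BJ)/def2-SVP. The barrier of this step: 14.9 kcal/mol at B3LYP/def2-SVP; 7.1 kcal/mol at B3LYP-D3(BJ)/def2-SVP; the move, -7.8 kcal/mol. Eight of ten of the 78 steps of its class computed alike show a move between -9.8 kcal/mol and -7.3 kcal/mol, with a median of -8.5 kcal/mol: this step lies inside that span. Add the class's median to a barrier at B3LYP/def2-SVP: in eight of ten or more of these steps the sum lay within 1.3 kcal/mol of the barrier at B3LYP-D3(BJ)/def2-SVP; on a next step of the class allow for as much. On this step itself 14.9 kcal/mol with the median added gives 6.4 kcal/mol, 0.7 kcal/mol from the 7.1 kcal/mol at B3LYP-D3(BJ)/def2-SVP: within that allowance; without the median added the miss is 7.8 kcal/mol; this step is one of the 78 steps counted. With the geometries unchanged, a better level, ωB97M-V/def2-TZVP, gives this step a barrier of 15.7 kcal/mol.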